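Put yourselves in the forecaster's chair for a moment. It could see the structures, the bonds that change, the level, the medium and the question asked; it could see no number from the calculation. Here is what lay in front of it: `c1coc(C[N:5]2CCCC2)c1.[CH3:3][Br:2]>>c1coc(C[N+:5]2([CH3:3])CCCC2)c1.[Br-:2]`

The step drawn here, read from left to right, is a Menshutkin reaction (an amine with an alkyl halide).

Partner A is `c1coc(C[N:5]2CCCC2)c1`, which bears N5, and partner B is `[CH3:3][Br:2]`, which bears Br2 and C3. Look at partner A. It holds a saturated ring of five atoms, and a methylene links the nitrogen of that ring to a furan ring. Now look at partner B: C3 is a methyl carbon, with three hydrogens and Br2 on it. Two bonds change in this step: N5-C3 forms and C3-Br2 breaks. On the right of the arrow, N5 carries a formal positive charge and Br2 stands alone as an anion.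

So what would you reason from these structures alone? The forecaster reasoned that the ring should tie back two of the arms on N5 and leave its lone pair accessible. It judged N5 to be a good nucleophile. The forecaster assumed that the methylene would keep the furan ring out of conjugation with that lone pair. The forecaster reasoned that C3 would be as open to attack as a carbon could be, with three hydrogens free to flatten. The forecaster judged bromide to be a good leaving group. From all this the forecaster inferred a figure for the barrier above the complex of the two partners. The forecaster expected C3-Br2 to be stretched beyond its normal length and N5-C3 to be still open beyond its final length. The forecaster pictured a fairly symmetric transition state that should sit near the middle of the path and lean neither way.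

Now let us turn to the calculation, and take one convention with us for everything that comes: unless something else is named, an energy here is an electronic energy at ωB97M-V/def2-TZVP on geometries from B3LYP-D3(BJ)/ma-def2-SVP (with p functions on hydrogen) in a conductor-like polarizable continuum model of acetonitrile, and a barrier is counted from the complex of the two partners; the geometries were optimised in that medium too.

What does the path look like? The path has a single stage, and the saddle point has a single imaginary frequency of 448i cm-1. What moves in that mode? N5-C3 makes up 57% of the stretching of the two forming and breaking bonds in the imaginary mode, and C3-Br2 makes up 43% of the stretching of the two forming and breaking bonds in the imaginary mode.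

Take the new bond next, and compare two points on the path: the optimised structures give N5-C3 at 1.50 Å at the product end of the path, against N5-C3 at 2.24 Å at the transition state. The forecast of 2.10 Å for N5-C3 is 0.14 Å shorter than the calculated value and counts as a hit.

Now the bond that breaks. You start from C3-Br2 at 1.98 Å at the reactant end of the path and arrive at C3-Br2 at 2.34 Å at the transition state. The forecast of 2.45 Å for C3-Br2 is 0.11 Å longer than the calculated value and counts as a hit.

How far have the two bonds come? You need one definition for that: the bond orders are of Wiberg's kind, in the IAO basis and the charges are IAO charges, at B3LYP-D3(BJ)/ma-def2-SVP (with p functions on hydrogen). The saddle point carries N5-C3 with a bond order of 0.30 at the transition state, alongside C3-Br2 with a bond order of 0.60. N5-C3 has made 30% of its change in bond order, and C3-Br2 has made 39% of its change in bond order. Between them the two bonds have a synchronicity of 0.87 at the transition state. On average the two forming and breaking bonds stand at 34% of their change in bond order at the transition state. The blind forecast that the transition state would be central does not hold: this is an early transition state.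

Where does the charge go? On the leaving atom you can read a charge of -0.14 e on Br2 at the reactant end of the path, and then a charge of -0.53 e on Br2 at the transition state. The attacking atom has a charge of -0.26 e on N5 at the reactant end of the path, and then a charge of -0.15 e on N5 at the transition state. The methyl carbon, in the middle of it all, has a charge of -0.39 e on C3 at the reactant end of the path, and then a charge of -0.28 e on C3 at the transition state.

Which frontier orbitals face each other across the narrower gap? Partner A offers the HOMO of partner A at -6.0 eV at B3LYP-D3(BJ)/ma-def2-SVP (with p functions on hydrogen), and partner B offers the LUMO of partner B at -0.6 eV at B3LYP-D3(BJ)/ma-def2-SVP (with p functions on hydrogen). The gap from the HOMO of partner A to the LUMO of partner B at B3LYP-D3(BJ)/ma-def2-SVP (with p functions on hydrogen), 5.4 eV, is smaller than the gap from the HOMO of partner B to the LUMO of partner A at B3LYP-D3(BJ)/ma-def2-SVP (with p functions on hydrogen), 7.6 eV.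

Now we come to the energies, and you can begin with the two ends of the path. Computed from end to end, the step has a -28.1 kcal/mol reaction energy in electronic energy between the minima at the two ends of the path at ωB97M-V/def2-TZVP//B3LYP-D3(BJ)/ma-def2-SVP (with p functions on hydrogen) in a conductor-like polarizable continuum model of acetonitrile.

What does the medium do to the climb? Take the three media in turn. Going from the gas phase to a conductor-like polarizable continuum model of dichloromethane at B3LYP-D3(BJ)/ma-def2-SVP (with p functions on hydrogen), both on the geometries optimised in a conductor-like polarizable continuum model of acetonitrile, in electronic energy, lowers the barrier, counted from the separated molecules, by 5.9 kcal/mol. Going from the gas phase to a conductor-like polarizable continuum model of water at B3LYP-D3(BJ)/ma-def2-SVP (with p functions on hydrogen), both on the geometries optimised in a conductor-like polarizable continuum model of acetonitrile, in electronic energy, lowers the barrier, counted from the separated molecules, by 6.8 kcal/mol. Going from the gas phase to a conductor-like polarizable continuum model of acetonitrile at B3LYP-D3(BJ)/ma-def2-SVP (with p functions on hydrogen), both on the geometries optimised in a conductor-like polarizable continuum model of acetonitrile, in electronic energy, lowers the barrier, counted from the separated molecules, by 6.7 kcal/mol.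

And how high is the barrier itself? With the saddle point and the minima on both sides kept as optimised at B3LYP-D3(BJ)/ma-def2-SVP (with p functions on hydrogen), the barrier in electronic energy above the complex of the two partners in a conductor-like polarizable continuum model of acetonitrile comes to 6.8 kcal/mol at B3LYP-D3(BJ)/ma-def2-SVP (with p functions on hydrogen), 7.5 kcal/mol at B3LYP-D3(BJ)/def2-TZVP, 11.1 kcal/mol at M06-2X/def2-TZVP, 9.8 kcal/mol at PBE0-D3(BJ)/def2-TZVP and 11.7 kcal/mol at ωB97M-V/def2-TZVP. The blind forecast of 21.0 kcal/mol for the barrier in electronic energy above the complex of the two partners at ωB97M-V/def2-TZVP//B3LYP-D3(BJ)/ma-def2-SVP (with p functions on hydrogen) in a conductor-like polarizable continuum model of acetonitrile lies 9.3 kcal/mol over the calculated value.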